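We begin at the reactant end of the path, with two molecules on the board and every bond as drawn. The step in full is `CC(=O)[N-:1]/[N+:8](C)=[N:3]/C.C1CC1[CH:7]=[CH2:4]>>CC(=O)[N:1]1[N:8](C)[N:3](C)[C@@H:7](C2CC2)[CH2:4]1`. The step drawn here, read from left to right, is a 1,3-dipolar cycloaddition of an azimine to an alkene.

Let us read the left side slowly. The first molecule is a chain of three nitrogens. N1 carries the acetyl group and the formal negative charge. N8, in the middle, carries a methyl group and the formal positive charge. N3 carries the other methyl group and is joined to N8 by a double bond. The second molecule is an alkene: C7 carries the cyclopropyl group, and C4 is the methylene end, joined to C7 by the double bond.

Now the right side. The product drawn there holds a five-membered ring made of three nitrogens and two carbons. The acetyl group stays on its nitrogen, and the cyclopropyl group stays on its carbon. The drawing also fixes a configuration at C7.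

Comparing the two sides, we can list what has to change. Two bonds form: N3-C7 and N1-C4. N3-N8 drops to a single bond, and C7-C4 drops to a single bond. The formal charges on N1 and N8 are absent on the right. The transition state we follow here is the endo one.

We need two conventions on the board. From here on, energies are given in electronic energy at B3LYP-D3(BJ)/def2-SVP in the gas phase, unless something else is named, and a barrier is counted from the complex of the two partners. Throughout, the charges are IAO charges and the bond orders are of Wiberg's kind, in the IAO basis.

The atoms to watch are the two pairs that end up bonded, N3 with C7 and N1 with C4. In the calculation, 2% into the stretch of the path in which the bonds change, the electronic energy at B3LYP-D3(BJ)/def2-SVP in the gas phase stands at 7.4 kcal/mol above the complex of the two partners; N3-C7 is 2.81 Å long (bond order 0.05), N1-C4 is 2.62 Å long (0.06).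

Where does the transition state lie? The transition state comes at 55% of the stretch of the path in which the bonds change.

How high is that saddle point? The computed saddle point carries a 16.7 kcal/mol barrier in electronic energy above the complex of the two partners at B3LYP-D3(BJ)/def2-SVP in the gas phase. Beside it we write a 22.4 kcal/mol barrier in electronic energy above the complex of the two partners at ωB97M-V/def2-TZVP//B3LYP-D3(BJ)/def2-SVP in the gas phase.

How far have the bond changes come at that saddle point? Judged by how far the bond changes have come, the transition state is early.

Do N1-C4 and N3-C7 change together, or one after the other? At the transition state, N1-C4 and N3-C7 are about equally far along. Taking each new bond on its own, N1-C4 reaches half of its change at 61% of the stretch of the path in which the bonds change, and N3-C7 reaches half of its change at 64% of that stretch.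

How many stages does the path have? The path has a single stage.

We look once more at the pairs N3 with C7 and N1 with C4. On the computed path, 99% into the stretch of the path in which the bonds change, the electronic energy at B3LYP-D3(BJ)/def2-SVP in the gas phase stands at 16.2 kcal/mol below the complex of the two partners; N3-C7 is 1.61 Å long (bond order 0.91), N1-C4 is 1.53 Å long (0.94). At 99% of that stretch the path is not yet at its end: the energy there lies 10.7 kcal/mol above the minimum at the product end of the path. For the step, the calculation finds a reaction energy of -26.9 kcal/mol in electronic energy between the minima at the two ends of the path at B3LYP-D3(BJ)/def2-SVP in the gas phase.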